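Notes to self, reading the structures as drawn: `[CH3:7][OH:8].CC(C)/[CH:3]=[N:6]/C>>[CH2:7]=[O:8].CC(C)[CH2:3][NH:6]C`. On the left, the alcohol `[CH3:7][OH:8]` is methanol: C7 carries three hydrogens, H7 among them, and is bonded to O8, which carries H8. The imine `C/[N:6]=[CH:3]/C(C)C` has an isopropyl group and one hydrogen of its own on C3, and a methyl group on N6. C3 and N6 are joined by the double bond. All four species on the two sides are neutral, with no formal charges anywhere.

As drawn, from left to right, this step is an uncatalysed transfer of two hydrogens from an alcohol to an imine.

Six named atoms take part: C7 and O8 from methanol, C3 and N6 from the imine, and the two hydrogens H7 and H8. Two bonds break, both in methanol: H7-C7 and O8-H8. Two bonds form, both to the imine: H7-C3 and H8-N6. Reading the labels, the hydrogen on carbon stays on carbon, going from C7 to C3, while the hydrogen on oxygen ends on nitrogen, going from O8 to N6. C7-O8 rises to a double bond. C3-N6 drops to a single bond. The isopropyl group, the methyl group on N6, the original hydrogen on C3 and the other two hydrogens on C7 are bystanders as drawn: none of their bonds changes.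

New on the right are formaldehyde `[CH2:7]=[O:8]`, where C7 bears two hydrogens and a double bond to O8, and the secondary amine `C[NH:6][CH2:3]C(C)C`, where C3 bears two hydrogens and the isopropyl group, and N6 bears the former H8 and the methyl group.

Counted from the separated molecules; in this class two molecules meet at the saddle point; all at B3LYP-D3(BJ)/def2-SVP in the gas phase, the geometries and harmonic frequencies too. Added here is the change in zero-point energy, the energy that a molecule's vibrations keep even at absolute zero. The barrier goes from 19.3 kcal/mol in electronic energy to 18.1 kcal/mol with zero-point energy: by -1.2 kcal/mol. 76 reactions of the class are counted: their median correction is -1.3 kcal/mol, and four of five run from -2.0 kcal/mol to -0.7 kcal/mol. A margin of 0.7 kcal/mol around the electronic barrier less 1.3 kcal/mol took in at least four in five of these reactions: keep it for a further reaction. Here: 18.0 kcal/mol with the median correction, 18.1 kcal/mol by the calculation: 0.1 kcal/mol apart, inside the margin. This step's electronic barrier is better taken from ωB97M-V/def2-TZVP, which on the same geometries gives 29.5 kcal/mol.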